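Look at the two molecules on the board before you think about any reaction. The first is `O=[N+]([O-])/[CH:5]=[CH:2]/[CH:8]=[CH2:7]`, a diene: a chain of four carbons running C5, C2, C8, C7. A nitro group sits on C5, C2 and C8 carry only hydrogen, and C7 is a bare methylene end. The second is `CC(=O)/[CH:6]=[CH:1]/C(F)(F)F`, the dienophile: a double bond between C6 and C1. C6 carries an acetyl group and C1 carries a trifluoromethyl group. So each reacting end of the dienophile has its own group, and only one end of the diene has one.

What must happen in any path? The two ends of the diene each bond to one carbon of the dienophile, so a ring of six atoms closes. C8-C2 rises to a double bond. C7-C8, C2-C5 and C1-C6 drop to single bonds.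

Where is the fork? There are two ways to join the ends. In the ortho pairing, C7-C1 and C5-C6 form, as drawn here for the endo ortho path: `O=[N+]([O-])/[CH:5]=[CH:2]/[CH:8]=[CH2:7].CC(=O)/[CH:6]=[CH:1]/C(F)(F)F>>CC(=O)[C@H:6]1[C@@H:5]([N+](=O)[O-])[CH:2]=[CH:8][CH2:7][C@@H:1]1C(F)(F)F`. In the meta pairing, C7-C6 and C5-C1 form, as drawn here for the exo meta path: `O=[N+]([O-])/[CH:5]=[CH:2]/[CH:8]=[CH2:7].CC(=O)/[CH:6]=[CH:1]/C(F)(F)F>>CC(=O)[C@H:6]1[CH2:7][CH:8]=[CH:2][C@H:5]([N+](=O)[O-])[C@@H:1]1C(F)(F)F`. Each pairing then goes by two names, endo and exo, which gives four paths. The reference group is the acetyl group: endo has it pointing towards the diene's two inner carbons, exo away from them.

What would you expect from the drawings alone? The forecaster reasoned, mistakenly, that the nitro group would drain density from C5 and C8; by conjugation it drains C2 and C7. That error led the forecaster to mistake C7 for the most nucleophilic end of the diene, when the nitro group in fact makes it the electrophilic end. The forecaster reasoned that the acetyl group would make C1 the most electrophilic carbon of the dienophile. Taking C7 to be the nucleophilic end, the forecaster judged that C7-C1 would be the best-matched bond. The meta pairing should lose that contact and should join the carbon with the nitro group to the carbon with the trifluoromethyl group. The forecaster expected that the ortho paths would lie below the meta paths. The forecaster thought that an endo acetyl group would stabilise the transition state by overlap with the diene. The endo path should then lie below the exo path within each pairing. The forecaster expected that the barriers would rise in the order endo ortho, exo ortho, endo meta, exo meta.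

The setting, unless another is named: electronic energy, ωB97M-V/def2-TZVP//B3LYP-D3(BJ)/def2-SVP, the gas phase; a barrier is measured from the separated molecules.

The blind forecast that the barriers would rise in the order the endo ortho path, the exo ortho path, the endo meta path and the exo meta path holds as far as the calculation tells them apart: in rising order of the barrier in electronic energy above the separated molecules at ωB97M-V/def2-TZVP//B3LYP-D3(BJ)/def2-SVP in the gas phase: the endo ortho path, 13.1 kcal/mol, and the exo ortho path, 13.7 kcal/mol, about the same; the exo meta path, 16.5 kcal/mol, and the endo meta path, 16.6 kcal/mol, about the same.

Now look closely at the two ortho paths. In the calculation, the barrier in electronic energy above the separated molecules at ωB97M-V/def2-TZVP//B3LYP-D3(BJ)/def2-SVP in the gas phase of the endo ortho path and that of the exo ortho path lie 0.6 kcal/mol apart, which counts as about the same. The endo ortho path and the exo ortho path lie too close to name a winner.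

What separates the two pairings? Keep the shape fixed at endo: the barrier in electronic energy above the separated molecules at ωB97M-V/def2-TZVP//B3LYP-D3(BJ)/def2-SVP in the gas phase of the endo meta path lies 3.5 kcal/mol above that of the endo ortho path. Now set an exo meta barrier beside the endo ortho one: the barrier in electronic energy above the separated molecules at ωB97M-V/def2-TZVP//B3LYP-D3(BJ)/def2-SVP in the gas phase of the endo ortho path lies 3.4 kcal/mol below that of the exo meta path.

Next, the transition states, where the reacting atoms form a ring of six atoms. You need one convention for them: bond orders are Wiberg bond orders in the IAO basis, at B3LYP-D3(BJ)/def2-SVP. Where do these four saddle points sit along the path? The transition state is early in all four paths.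

How far has each new bond come? Take the endo ortho path. C7-C1 has made 43% of its change in bond order at the transition state of the endo ortho path, and C5-C6 has made 24% of its change in bond order. C7-C1 is further along than C5-C6 at the transition state of the endo ortho path.

Now the exo ortho path. C7-C1 has made 42% of its change in bond order at the transition state of the exo ortho path, and C5-C6 has made 26% of its change in bond order. C7-C1 is further along than C5-C6 at the transition state of the exo ortho path.

Cross to the meta pairing, with its other two bonds. C7-C6 has made 32% of its change in bond order at the transition state of the exo meta path, and C5-C1 has made 39% of its change in bond order. The endo meta path comes next. C7-C6 has made 31% of its change in bond order at the transition state of the endo meta path, and C5-C1 has made 38% of its change in bond order.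

And how evenly do the two forming bonds advance on each path? In rising order of the synchronicity at the transition state: the endo ortho path, 0.72, and the exo ortho path, 0.76, about the same; the exo meta path, 0.90, and the endo meta path, 0.91, about the same.

Finally, compare the two sides of each reaction. In the calculation, in rising order of the reaction energy in electronic energy between the separate, relaxed molecules of the two sides at ωB97M-V/def2-TZVP//B3LYP-D3(BJ)/def2-SVP in the gas phase: the exo ortho path, -50.7 kcal/mol; the endo ortho path, -47.6 kcal/mol, and the endo meta path, -47.3 kcal/mol, about the same; the exo meta path, -46.1 kcal/mol.

Does the reaction energy go along with the barrier here?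

Among the four paths, in every pair that differs in both, the lower barrier in electronic energy above the separated molecules at ωB97M-V/def2-TZVP//B3LYP-D3(BJ)/def2-SVP in the gas phase goes with the lower reaction energy between the separate, relaxed molecules of the two sides; in one further pair the barrier differs though the reaction energy does not.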